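`Brc1c(Br)c(c(c2c1CC(C)(O2)C)OC[C@@H:5]([N:3]1[CH2:7][CH2:1][CH2:4][CH2:6][CH2:2]1)O)Br`

Start with what stays put on both sides of the step: every bond, the brominated aromatic ring, the five-membered ring fused to it with its pair of methyl groups, and the ether arm running to C5, which carries a hydroxyl group and is bonded to N3. Here is the molecule: `Brc1c(Br)c(c(c2c1CC(C)(O2)C)OC[C@@H:5]([N:3]1[CH2:7][CH2:1][CH2:4][CH2:6][CH2:2]1)O)Br`. Now read the moving part off the drawing, the chain C7-C1-C4-C6-C2-N3, where N3 also bonds to C7 and completes a six-membered ring. What kind of step is this? No bond forms or breaks: this is a piperidine ring moving out of its chair. All the numbers you meet further on have one origin. The origin of energies and structures is OrbMol v2 (a neural network potential).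

The forecaster took the ring as a saturated six-membered amine and began from the familiar path from chair to twist-boat, over a crest like a half-chair where several ring torsions are forced towards eclipsing. Nitrogen was judged to make that crest a little cheaper than in the all-carbon ring, because N3 has a lone pair in place of one substituent and its torsions are softer. The forecaster then noted that this start was not the best chair: C5 sat axial on N3 with its hydroxyl and long ether arm, pressing against axial hydrogens across the ring, and that was taken to lift the start and trim both the barrier and the energy of the end against the start. Part of that penalty was thought to be offset, as the axial form could keep donation from the nitrogen lone pair into the carbon-oxygen bond at C5, and the hydroxyl could stay hydrogen-bonded to the ether oxygen or to nitrogen. Those contacts were expected to survive the motion, the side chain being free to rotate. The brominated aromatic ring was set aside as a remote spectator offering only dispersion contact. The forecast therefore placed both energies somewhat under those of an ordinary ring.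

Where does the step begin? In the chair, C5 on N3 is axial. Where does it go? The two minima are a chair and a twist-boat. The potential imitates ωB97M-V with def2-TZVPD. The ring's puckering amplitude moves from 0.56 Å through 0.58 Å at the saddle to 0.75 Å. The angle sum at N3 moves from about 335° through 333° in the transition structure to about 340°. And the energies? The zero is the first minimum, with gas-phase electronic energy. The ring crosses an 8.7 kcal/mol barrier. The barrier comes from a single initial conformer. How did the forecast do? The guess for the barrier, 8.5 kcal/mol, lay 0.2 kcal/mol too low. The step ends 4.7 kcal/mol above its start, which leaves 4.0 kcal/mol for the reverse step. For end minus start the forecast was 3.5 kcal/mol, 1.2 kcal/mol too low. How far does the path run? The other chair lies beyond this step and was left out. A chair with an axial group need not be the lower of the ring's two chairs.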